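On seeing `C[O:1][C@@H:3](C)[C@@:9](N)(O)[O:7]C` beside `C[O:7][C@H:3](C)[C@:9](N)(O)[O:1]C`, the forecaster thought of an exchange of two methoxy groups between neighbouring carbons. The drawn structures say what has to happen. O7 sits on C9, the carbon that also bears the amino group and the hydroxyl group. O1 sits on C3, the carbon that bears a methyl group and a hydrogen. In the product the two oxygens have changed places. C9-O7 breaks and C3-O1 breaks, while C9-O1 forms and C3-O7 forms. With labels the step is `C[O:7][C@:9](N)(O)[C@H:3](C)[O:1]C>>C[O:7][C@H:3](C)[C@:9](N)(O)[O:1]C`, and the four reacting atoms make up a ring of four at the saddle point.

What would such a saddle point look like? The forecaster reasoned that both oxygens would migrate at once across the bond between the two carbons. It reasoned that the two ends of the step have the same constitution, so that the step should cost or release next to nothing. From that the forecaster concluded that the transition state should be central.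

How long should the partial bonds be? The forecaster pictured each oxygen roughly midway between the two carbons. It expected the two new contacts to be stretched alike, with one and the same length guessed for both. The forecaster thought that the amino and hydroxyl groups on C9 could carry positive charge as O7 leaves, and it expected an imbalance in charge but none in distance.

How high should the barrier be? The forecaster judged that a four-membered arrangement with two bridging oxygens would be hard to reach thermally. It argued that the lone-pair groups on C9 and some ionic character at the oxygens should bring the height down. The guessed barrier rested on that argument.

Now the geometry from the calculation. The two bonds that are given up start out as ordinary single bonds: the optimised reactant has C9-O7 at 1.41 Å at the reactant end of the path and C3-O1 at 1.42 Å.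

At the saddle point, the contact from the donor-bearing carbon to its incoming oxygen comes out as C9-O1 at 2.18 Å at the transition state. On this length, the forecast of 2.05 Å for C9-O1 was 0.13 Å too short, which counts as a hit.

The other new contact is found as C3-O7 at 1.90 Å. The forecast of 2.05 Å for C3-O7 was 0.15 Å too long, which counts as a hit.

The two departing bonds complete the ring, with C9-O7 at 2.19 Å and C3-O1 at 1.91 Å.

How far has each bond come? For this question, by bond order is meant the Wiberg bond order in the IAO basis, by charge the IAO charge, at B3LYP-D3(BJ)/def2-SVP. Of the bonds at C9, C9-O7 stands at 87% of its change in bond order at the transition state, and C9-O1 stands at 14% of its change in bond order. Of the bonds at C3, C3-O1 stands at 60% of its change in bond order, and C3-O7 stands at 41% of its change in bond order. Over the whole ring, the four forming and breaking bonds have made 51% of their change in bond order on average. As to where the saddle point lies along the way, the blind forecast that the transition state would be central holds: this is a central transition state.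

The oxygens can be followed in charge as well. The reactant has O7 with a charge of -0.41 e at the reactant end of the path and O1 with a charge of -0.40 e. The saddle point has O7 with a charge of -0.58 e at the transition state and O1 with a charge of -0.58 e.

What remains is the energy. A word on the convention: barriers are counted from the minimum at the reactant end of the path; unless something else is named they are given in electronic energy, in the gas phase, at ωB97M-V/def2-TZVP//B3LYP-D3(BJ)/def2-SVP. The two ends of the path are linked by a reaction energy of -0.1 kcal/mol in electronic energy between the minima at the two ends of the path at ωB97M-V/def2-TZVP//B3LYP-D3(BJ)/def2-SVP in the gas phase.

The climb to the four-membered saddle point is obtained as a barrier in electronic energy above the minimum at the reactant end of the path at ωB97M-V/def2-TZVP//B3LYP-D3(BJ)/def2-SVP in the gas phase that comes to 81.1 kcal/mol. For the height, the blind forecast of 42.0 kcal/mol for the barrier in electronic energy above the minimum at the reactant end of the path at ωB97M-V/def2-TZVP//B3LYP-D3(BJ)/def2-SVP in the gas phase was 39.1 kcal/mol too low.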